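Look at the board with me: `CC(C)[N:4]=[N+:7]=[N-:6].COC[C:3](C)=[CH2:8]>>COC[C@:3]1(C)[N:6]=[N:7][N:4](C(C)C)[CH2:8]1`. The forecaster thought that both molecules were electronically plain, with no strong donor or acceptor on either. As drawn, from left to right, this step is a 1,3-dipolar cycloaddition of an azide to an alkene. Partner A is `CC(C)[N:4]=[N+:7]=[N-:6]`, which bears N4, N6 and N7, and partner B is `[CH2:8]=[C:3](C)COC`, which bears C3 and C8.

Now read the drawing for yourself. N4 carries the isopropyl group, N6 is the free end of the azide, and N7 stands between them. C8 is the methylene end of the double bond, and C3 carries a methyl group and a methoxymethyl group. What has to happen to reach the drawn product? Two bonds form, N4-C8 and N6-C3, and these close a five-membered ring of N4, N7, N6, C3 and C8. C8-C3 drops to a single bond, and N4-N7 drops to a single bond as well.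

So how high should the barrier be? The forecaster reasoned that no orbital bias would help the two partners along. The forecaster expected the ether oxygen to act on C3 only through the bonds. It reasoned that the two groups on C3 would add to the barrier at the forming N6-C3 bond. The forecaster guessed a figure for the barrier on those thoughts alone.

And what about the two forming bonds? The forecaster reasoned that N4-C8 would be the shorter of the two at the transition state. The open methylene end should offer the easier pairing, and N6-C3 should stay longer at the loaded C3. Each bond was given its own guessed length on that reasoning.

Where on the path should the transition state sit? The forecaster pictured the alkene as only mildly disturbed at that point. It concluded that the transition state would be central.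

Now let us turn to the calculation. Unless the sentence names something else, read every energy as free energy (low modes after Grimme, 1 M) at ωB97M-V/def2-TZVP on geometries from B3LYP-D3(BJ)/def2-SVP in the gas phase and every barrier as measured from the complex of the two partners.

What does it cost to bring the partners into shape for the saddle point? The electronic distortion energy of partner B at B3LYP-D3(BJ)/def2-SVP in the gas phase, 7.9 kcal/mol, is smaller than that of partner A, 21.4 kcal/mol. Once the two distorted partners face each other, you find an electronic interaction energy of -14.9 kcal/mol between the two distorted partners at the transition state at B3LYP-D3(BJ)/def2-SVP in the gas phase. A preliminary figure for the climb is a barrier that comes to 14.5 kcal/mol in electronic energy above the separated molecules at B3LYP-D3(BJ)/def2-SVP in the gas phase. And the figure that concerns us today? The step has to clear a barrier that comes to 26.2 kcal/mol in free energy (low modes after Grimme, 1 M) above the complex of the two partners at ωB97M-V/def2-TZVP//B3LYP-D3(BJ)/def2-SVP in the gas phase. The blind forecast of 26.0 kcal/mol for the barrier in free energy (low modes after Grimme, 1 M) above the complex of the two partners at ωB97M-V/def2-TZVP//B3LYP-D3(BJ)/def2-SVP in the gas phase turned out 0.2 kcal/mol too low, which counts as a hit. What lies on the far side of that barrier? On the product side you find a reaction energy of -20.4 kcal/mol in free energy (low modes after Grimme, 1 M) between the minima at the two ends of the path at ωB97M-V/def2-TZVP//B3LYP-D3(BJ)/def2-SVP in the gas phase.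

Let us go back to the saddle point and look at its geometry. The optimised structure has N4-C8 at 2.14 Å at the transition state. The forecast of 2.17 Å for N4-C8 turned out 0.03 Å too long, which counts as a hit. Turn to the bond at C3, and the structure has N6-C3 at 2.17 Å. The forecast of 2.32 Å for N6-C3 turned out 0.15 Å too long, which counts as a hit. Set the two side by side: N4-C8 at the transition state, 2.14 Å, and N6-C3, 2.17 Å, are about the same. The finished ring has N4-C8 at 1.46 Å at the product end of the path and N6-C3 at 1.50 Å.

How far has the step come at the saddle point? By bond order is meant the Wiberg bond order in the IAO basis, by charge the IAO charge, at B3LYP-D3(BJ)/def2-SVP. Look at the charge on each partner: partner A has taken up 0.04 e of charge at the transition state, and partner B has given up 0.04 e of charge at the transition state. The forming bonds show an N4-C8 bond order of 0.34 at the transition state and an N6-C3 bond order of 0.33. Among the bonds already present, the calculation has an N4-N7 bond order of 1.44, a C8-C3 bond order of 1.53 and an N7-N6 bond order of 2.08. Put on one scale, on average the two forming bonds stand at 34% of their change in bond order. Along the path the bonds change in one stage. The blind forecast that the transition state would be central does not hold: this is an early transition state.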